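In `CC(C)c1ccc([N:4]2[CH2:2][C:5]2(C#N)C#N)cc1>>CC(C)c1ccc([N+:4](=[CH2:2])[C-:5](C#N)C#N)cc1` the bond to break is C5-C2, and N4-C2 rises to a double bond. No pair of atoms gets a bond that it lacked at the start, which makes this a job for one molecule alone, with no partner to keep track of. Note to self: the starting molecule is a saturated three-membered ring with one nitrogen and two carbons, N4, C2 and C5. Each ring atom is joined to the other two. C2 is the plain corner of the ring, a methylene carbon with two hydrogens and no other group. C5 is the opposite case: it has no hydrogen and carries two cyano groups, both on that one carbon. N4 has no hydrogen either; its third bond goes straight to a benzene ring. That benzene ring has one further group, an isopropyl group, para to N4. The remaining ring positions on the benzene hold hydrogens. The product is an open chain, with the three-membered ring gone. What is new in it: N4 bears a formal positive charge and C5 a formal negative charge, and C2 is now a methylene end, doubly bonded to N4.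

As drawn, this reaction is a ring opening of an aziridine to an azomethine ylide; a card (the numbers of one class's reactions, counted together) of that class is counted over 49 such reactions that we have computed ourselves; they all start from an aziridine-2,2-dicarbonitrile with an aryl or hetaryl group on nitrogen. At ωB97M-V/def2-TZVP//B3LYP-D3(BJ)/def2-SVP in the gas phase, all energies are electronic; a barrier counts from the minimum at the reactant end of the path. With 32.6 kcal/mol as their median, eight of ten of the card's barriers fall between 32.1 kcal/mol and 33.5 kcal/mol. For a member left out, the estimate by the others' median lies 0.6 kcal/mol from its calculated barrier on the mean; it comes within two kcal/mol for 98% of the members. The other members' median gives this reaction 32.6 kcal/mol. For this reaction the calculation gives a barrier of 32.1 kcal/mol. Held against the range that eight in ten of the card's barriers fill, this barrier lies at its lower edge, within 0.1 kcal/mol of that end. 0.5 kcal/mol too high: so the estimate came out, a miss about as large as the card's mean error of 0.6 kcal/mol. At the saddle point, C5-C2: between 2.00 Å and 2.02 Å in eight of ten of the card's reactions, 2.01 Å by the card's estimate, 2.00 Å in the calculation.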